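`[CH2:1]=[O+:3][O-:7].C[C:5](C)=[CH:4]C=O>>C[C:5]1(C)[O:7][O:3][CH2:1][C@@H:4]1C=O`

`[CH2:1]=[O+:3][O-:7].CC(=O)OC[CH:4]=[C:5](C)C>>CC(=O)OC[C@@H:4]1[CH2:1][O:3][O:7][C:5]1(C)C`

One class holds both reactions shown: taken from left to right as drawn, either one is a 1,3-dipolar cycloaddition of a carbonyl oxide to an alkene.

What stays the same in both reactions is the dipole on the left-hand side, `[CH2:1]=[O+:3][O-:7]`: its methylene carbon C1 is doubly bonded to the positively charged middle oxygen O3, and O7 is the negatively charged end oxygen. Also the same is C5 of the alkene partner, which carries two methyl groups and is doubly bonded to C4. That partner is `C[C:5](C)=[CH:4]C=O` in the formyl member and `CC(=O)OC[CH:4]=[C:5](C)C` in the acetoxymethyl member. The right-hand side holds one molecule, `C[C:5]1(C)[O:7][O:3][CH2:1][C@@H:4]1C=O` for the formyl member and `CC(=O)OC[C@@H:4]1[CH2:1][O:3][O:7][C:5]1(C)C` for the acetoxymethyl member, each with a five-membered ring of C1, O3, O7, C5 and C4. Two bonds form, C1-C4 and O7-C5. C1-O3 drops to a single bond, and C4-C5 drops to a single bond. The formal charges on O3 and O7 are gone. The one group that is changed is the substituent on C4, an atom whose bonds change: on the left-hand side it stands on the alkene carbon, on the right-hand side on a ring carbon. The formyl group is attached through its carbonyl carbon, the acetoxymethyl group through its methylene carbon.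

Neither the kind of energy nor the level changes: each number is an electronic reaction energy at B3LYP-D3(BJ)/def2-SVP; in the solvent model no structure is relaxed again: reactants and products stand as optimised in the gas phase; right-hand side less left-hand side, taken between the separate, relaxed molecules of the two sides: that is either member's reaction energy; reaction energies are ranked with their signs, the more negative being the lower, and not ranked at 1.0 kcal/mol or less apart.

The formyl member has a reaction energy of -63.8 kcal/mol in the gas phase, the acetoxymethyl member one of -68.7 kcal/mol: a difference of 4.9 kcal/mol, and the acetoxymethyl member lies lower.

In a conductor-like polarizable continuum model of toluene, -61.6 kcal/mol is computed as the reaction energy of the formyl member, -66.8 kcal/mol as that of the acetoxymethyl member; the difference comes to 5.2 kcal/mol, and the lower value belongs to the acetoxymethyl member.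

The difference, the acetoxymethyl member's reaction energy less the formyl member's, is itself a reaction energy: that of a formal exchange, the acetoxymethyl member's reaction run forwards and the formyl member's run backwards.

The shifts from the gas phase to the conductor-like model of toluene are +2.2 kcal/mol (the formyl member) and +1.9 kcal/mol (the acetoxymethyl member); with its sign, the difference is -4.9 kcal/mol before and -5.2 kcal/mol after the change, 0.3 kcal/mol apart.

From 175 reactions of this class 196 pairs were formed and counted: one reaction energy shifts by 2.3 kcal/mol and a pair's difference by 0.3 kcal/mol (median sizes); in eight pairs out of ten the difference changes by 0.6 kcal/mol at most; a lower member can be named in the gas phase in 136 pairs: in the conductor-like model of toluene the same member is lower in 130, the other in none, and the call is too close in 6; this pair is part of that count.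

If the pair is a new one of this class, carry the difference in the gas phase over unchanged; eight times out of ten the difference in the conductor-like model of toluene lies within 0.6 kcal/mol of that; the ranking is kept in 130 of 136 ranked pairs; the 0.3 kcal/mol of a difference compares with 2.3 kcal/mol for a reaction energy on its own: at least double; the 0.6 kcal/mol reflects how the differences scatter, not how accurate the continuum model is.

The rule, applied to this pair, misses by 0.3 kcal/mol, within the 0.6 kcal/mol allowed; the acetoxymethyl member stays the lower member, in the gas phase and in the conductor-like model of toluene.

How often such an estimate holds was counted on some computed cases of the class; for further cases it may hold less often.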